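The bonds to be made and broken are read from the reaction as drawn: `N#CC[C@H:9]([F:5])[CH2:6][SiH3:8]>>N#CC[CH:9]=[CH2:6].[F:5][SiH3:8]`. The step drawn here, read from left to right, is a four-centre beta-elimination of a 2-substituted ethylsilane. Si8-F5 is the new bond on the product side; Si8-C6 and C9-F5 are gone, and F5 passes from C9 to Si8. C6-C9 rises to a double bond. On the reactant side stands a four-carbon nitrile, `N#CC[C@H:9]([F:5])[CH2:6][SiH3:8]`: the cyano group begins the chain, a methylene joins it to C9, and C6 ends it. C9 is a stereocentre as drawn and carries one hydrogen, F5 and the cyanomethyl group; C6 is a methylene bearing the silyl group, whose Si8 holds three hydrogens. On the product side stand two separate molecules. One is allyl cyanide, `[CH2:6]=[CH:9]CC#N`, with C9 as its internal alkene carbon, bearing one hydrogen, and C6 as its methylene end. The other is fluorosilane, `[F:5][SiH3:8]`, with Si8 bonded to F5 and three hydrogens. The stereocentre at C9 is gone in the alkene. Only the level of the energy changes: the geometries are those of B3LYP-D3(BJ)/def2-SVP; a reaction energy is the difference between the separate, relaxed molecules of the two sides; the comparison is of electronic energies in the gas phase. At B3LYP-D3(BJ)/def2-SVP this step's reaction energy is -6.0 kcal/mol; at B3LYP-D3(BJ)/def2-TZVP it is -15.2 kcal/mol; that is a shift of -9.2 kcal/mol. Within the class, over 158 counted steps, the shift has a median of -4.9 kcal/mol, eight of ten from -9.4 kcal/mol to -3.4 kcal/mol; this step, one of those counted, lies inside that span. As to a further step of the class, take 4.9 kcal/mol off the value at B3LYP-D3(BJ)/def2-SVP, and the result estimates its reaction energy at B3LYP-D3(BJ)/def2-TZVP, usually to within 4.5 kcal/mol, that span's farthest reach from its median; the margin tells how well the one level can stand in for the other in this class, not how accurate either is. On this step: -6.0 kcal/mol less 4.9 kcal/mol gives -10.9 kcal/mol; the value computed at B3LYP-D3(BJ)/def2-TZVP is -15.2 kcal/mol; the difference, 4.3 kcal/mol, is inside the margin.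

How often such an estimate holds was counted on some computed cases of the class; for further cases it may hold less often.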